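`C[C@@H]1OC[C@H:5]([CH3:4])[O:3]1`

Three atoms make up the ring in which the bonds change at the saddle point: the methyl carbon C4, the ring carbon C5 that carries it, and the hydrogen H5 on that same carbon. The starting material is the dioxolane `C[C@@H]1OC[C@H:5]([CH3:4])[O:3]1`, where C5 is bonded to H5, to C4 and to the ring oxygen O3. In the products, `C[C@@H]1OC[C-:5]=[O+:3]1` and `[CH4:4]`, the methyl group has left with the hydrogen as methane. To get there, C4-C5 breaks, C5-H5 breaks, and C4-H5 forms, all in the same step. What stays is the five-membered heterocycle with C5 stripped of two substituents; it is drawn with a negative formal charge on C5 and a positive one on O3.

As someone who makes compounds and only reads calculations, I want to know two things. How high is the climb for pushing methane out of a saturated carbon in this way? And how much does that number move when the saddle point and the minima on both sides are kept and only the level is changed?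

A word on bookkeeping comes before any energy: barriers are counted from the minimum at the reactant end of the path; unless something else is named they are given in electronic energy, in the gas phase, at B3LYP-D3(BJ)/def2-SVP. The geometries were found at B3LYP-D3(BJ)/def2-SVP, and every other level is a single point on them.

For the climb, the calculation gives the following answer: with the saddle point and the minima on both sides kept as optimised at B3LYP-D3(BJ)/def2-SVP, the barrier in electronic energy above the minimum at the reactant end of the path in the gas phase comes to 81.9 kcal/mol at B3LYP-D3(BJ)/def2-SVP, 87.3 kcal/mol at M06-2X/def2-TZVP and 86.5 kcal/mol at ωB97M-V/def2-TZVP.

Next come the reaction energies, from minimum to minimum along the path. At the geometry's own level the calculation gives a 57.5 kcal/mol reaction energy in electronic energy between the minima at the two ends of the path at B3LYP-D3(BJ)/def2-SVP in the gas phase. The next level returns a 57.8 kcal/mol reaction energy in electronic energy between the minima at the two ends of the path at M06-2X/def2-TZVP//B3LYP-D3(BJ)/def2-SVP in the gas phase. The third level gives a 55.7 kcal/mol reaction energy in electronic energy between the minima at the two ends of the path at ωB97M-V/def2-TZVP//B3LYP-D3(BJ)/def2-SVP in the gas phase.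

That leaves the second question, the movement of the barrier with the level, taken in the same order of levels. According to the calculation, set against B3LYP-D3(BJ)/def2-SVP, M06-2X/def2-TZVP//B3LYP-D3(BJ)/def2-SVP raises the barrier, counted from the minimum at the reactant end of the path, by 5.3 kcal/mol, both in electronic energy in the gas phase. Likewise, set against B3LYP-D3(BJ)/def2-SVP, ωB97M-V/def2-TZVP//B3LYP-D3(BJ)/def2-SVP raises the barrier, counted from the minimum at the reactant end of the path, by 4.6 kcal/mol, both in electronic energy in the gas phase.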